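`CC(C)(C)O/[CH:8]=[CH:3]/[CH2:1][B:7](Cl)Cl>>CC(C)(C)O[C@H:8]([CH:3]=[CH2:1])[B:7](Cl)Cl`

`C[Si](C)(C)/[CH:8]=[CH:3]/[CH2:1][B:7](Cl)Cl>>C[Si](C)(C)[C@H:8]([CH:3]=[CH2:1])[B:7](Cl)Cl`

As drawn, from left to right, either reaction is a 1,3-borotropic shift of an allylboron compound.

What stays the same in both: a three-carbon chain, C1, C3 and C8, with a dichloroboryl group on the methylene end C1. B7 is the boron, and its two chlorines stay on it throughout. Each reactant has a double bond between C3 and C8, drawn trans, and C8 carries one hydrogen.

Bond changes, written once for both reactions: B7-C8 forms and B7-C1 breaks. C3-C8 drops to a single bond, and C1-C3 rises to a double bond.

Now the one group that differs, and it sits on C8. The reaction with an oxygen on C8 is the tert-butoxy member; the one with a silicon on C8 is the trimethylsilyl member. Keep in mind where that puts the group: directly on an atom that gains a bond, the one that picks up boron. C1, the atom that gives up boron, lies two bonds from C8.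

Products: each is again an allylboron compound, with C3 and C1 now a terminal vinyl group on C8. C8 ends up holding four different groups: hydrogen, vinyl, dichloroboryl and the varied group. It is a stereocentre in both products as drawn.

Both members' barriers are counted from the reactant at its lowest located minimum; both kinds of energy rest on the geometries computed at B3LYP-D3(BJ)/def2-SVP, and the harmonic frequencies are computed there too; the numbers compared are barriers at B3LYP-D3(BJ)/def2-SVP in the gas phase; which barrier is the lower is said only for gaps over 1.0 kcal/mol; zero-point-corrected means that the zero-point energy of the harmonic vibrations is added to the electronic energy.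

In electronic energy the calculation gives 26.9 kcal/mol for the tert-butoxy member and 21.2 kcal/mol for the trimethylsilyl member: the two lie 5.7 kcal/mol apart, and the trimethylsilyl member has the lower barrier.

The barriers in the zero-point-corrected energy are 26.6 kcal/mol for the tert-butoxy member and 21.0 kcal/mol for the trimethylsilyl member: the trimethylsilyl member has the lower one, by 5.6 kcal/mol.

The change from electronic energy to the zero-point-corrected energy moves the tert-butoxy member's barrier by -0.3 kcal/mol and the trimethylsilyl member's by -0.2 kcal/mol; taken as the trimethylsilyl member's barrier less the tert-butoxy member's, the gap is -5.7 kcal/mol in electronic energy and -5.6 kcal/mol in the zero-point-corrected energy, a move of 0.1 kcal/mol.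

Taking the counted pairs of the class together, 90 pairs of 91 reactions, barriers move by 0.7 kcal/mol in the median, gaps by 0.2 kcal/mol, each taken without its sign; in eight of ten pairs the gap moves by 0.4 kcal/mol at most; the order that is called in electronic energy, in 56 pairs, stands in the zero-point-corrected energy in 54, is turned round in none and is too close to call in 2; the count holds this pair too.

When a further pair of the class is taken up, the gap in electronic energy stands for the gap in the zero-point-corrected energy, give or take 0.4 kcal/mol in eight cases of ten; against a gap's 0.2 kcal/mol, a barrier's own median move is 0.7 kcal/mol: twice as much or more; these numbers are on the change of the kind of energy alone, not on how true the harmonic treatment is.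

Worked on this pair: a move of 0.1 kcal/mol, within the 0.4 kcal/mol that eight of ten keep; the pair's order holds: the trimethylsilyl member has the lower barrier in electronic energy and in the zero-point-corrected energy.

How often such an estimate holds was counted on some computed cases of the class; for further cases it may hold less often.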